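`O=[C:8]=[CH:7]Cl.COC(=O)OC[CH:6]=[O:9]>>COC(=O)OC[C@H:6]1[C@H:7](Cl)[C:8](=O)[O:9]1`

`O=[C:8]=[CH:7]F.COC(=O)OC[CH:6]=[O:9]>>COC(=O)OC[C@H:6]1[C@H:7](F)[C:8](=O)[O:9]1`

Read from left to right, both reactions drawn here are of one class: each is a [2+2] cycloaddition of a ketene with a carbonyl compound to a beta-lactone.

Both reactions share one partner, an aldehyde whose carbon next to the formyl carbon carries a methyl carbonate group through oxygen. Its reacting atoms are the carbonyl carbon C6 and the carbonyl oxygen O9. The other partner in each reaction is a monosubstituted ketene: the terminal carbon C7 is doubly bonded to the central carbon C8, and C8 is also doubly bonded to an oxygen that stays outside the bond making. Two bonds form in both reactions, C7-C6 and C8-O9. None breaks. C7-C8 drops to a single bond, and C6-O9 drops to a single bond. The one group that is changed is the halogen on C7: the chloro member carries chlorine there, the fluoro member fluorine. C7 gains a bond, and the changed group stands directly on this reacting atom. The carbonate side chain stands on C6 through a methylene group in both members. Each product is a four-membered lactone ring of three carbons and one oxygen, with a carbonyl oxygen outside the ring. The ring carbon next to the lactone carbonyl bears chlorine in the product of the chloro member and fluorine in that of the fluoro member.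

The kind of energy and the medium stay the same throughout: electronic energy, in the gas phase; a gap is called only where it is larger than 1.0 kcal/mol; the two barriers have one kind of zero: the separated molecules; one set of geometries, from B3LYP-D3(BJ)/def2-SVP, serves both levels.

The barriers at B3LYP/def2-SVP are 18.1 kcal/mol for the chloro member and 12.3 kcal/mol for the fluoro member; between the two lies a gap of 5.8 kcal/mol, the fluoro member being the lower.

At B3LYP-D3(BJ)/def2-SVP, the chloro member has a barrier of 11.8 kcal/mol and the fluoro member one of 7.6 kcal/mol: the two lie 4.2 kcal/mol apart, and the fluoro member has the lower barrier.

The chloro member's barrier moves by -6.3 kcal/mol from B3LYP/def2-SVP to B3LYP-D3(BJ)/def2-SVP, the fluoro member's by -4.7 kcal/mol; the gap between the two, counted as the fluoro member's barrier less the chloro member's, changes from -5.8 kcal/mol to -4.2 kcal/mol, by 1.6 kcal/mol.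

Taking the counted pairs of the class together, 461 pairs of 357 reactions, the same change of level moves a barrier by 5.6 kcal/mol in the median and a pair's gap by 0.7 kcal/mol, sizes without sign; eight of ten gaps move by 1.4 kcal/mol or less; among the 356 pairs with a called gap at B3LYP/def2-SVP the order is the same at B3LYP-D3(BJ)/def2-SVP for 318, the other way round for 1 and too close to call for 37; this pair is among those counted.

Turning to a further pair of the class, the gap at B3LYP-D3(BJ)/def2-SVP is estimated as the gap at B3LYP/def2-SVP, plus or minus 1.4 kcal/mol in eight cases of ten; the barriers themselves move at least twice as far: 5.6 kcal/mol in the median against 0.7 kcal/mol; none of these numbers says how accurate either level is.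

This pair's gap moves by 1.6 kcal/mol, beyond the 1.4 kcal/mol that eight of ten keep; the fluoro member has the lower barrier at B3LYP/def2-SVP and at B3LYP-D3(BJ)/def2-SVP alike: the order holds.

How often such an estimate holds was counted on some computed cases of the class; for further cases it may hold less often.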